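`C[Si-:6](C)[S@@H+:4]CCc1cc(F)cc(F)c1`

We have two bonds to settle at this board: Si6-H4 has to form and S4-H4 has to break as we go across `C[Si-:6](C)[S@@H+:4]CCc1cc(F)cc(F)c1>>C[SiH:6](C)[S:4]CCc1cc(F)cc(F)c1`. The step drawn here, read from left to right, is a shift of a hydrogen from sulfur to silicon in the Lewis adduct of a silylene with a single thiol molecule, the second half of the insertion into the S-H bond, computed in the gas phase.

Let us read the left side with care. H4 is bonded to S4, and S4 is also bonded to Si6 and to a two-carbon chain that ends in a difluorophenyl ring. Si6 carries two methyl groups and no hydrogen. The drawing gives S4 a formal plus charge and Si6 a formal minus charge, and on the right side both formal charges are gone. Si6 and S4 stay joined from one side to the other, so H4 moves between two neighbouring atoms. Now our questions. How long are the two bonds to H4 at the saddle point? Does one of them come further than the other? Which atom gives up electrons as H4 crosses over? How high is the climb, and where does the step end?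

We begin with the geometry. The optimised saddle point has Si6-H4 at 1.67 Å and S4-H4 at 1.66 Å at the transition state. For scale, the path also holds S4-H4 at 1.35 Å at the reactant end of the path and Si6-H4 at 1.49 Å at the product end of the path. The saddle point has a single imaginary frequency of 870i cm-1. Which of the two bonds carries that motion? Of the stretching of the two forming and breaking bonds in the imaginary mode, S4-H4 makes up 67%.

To say how far each bond has come, we need a common measure, and here charges are IAO charges and bond orders are Wiberg bond orders in the IAO basis, at B3LYP-D3(BJ)/def2-SVP. On the board we write Si6-H4 with a bond order of 0.54 at the transition state and S4-H4 with a bond order of 0.41. The two forming and breaking bonds have made 60% of their change in bond order on average. At the transition state, Si6-H4 and S4-H4 are about equally far along. The saddle point is central, and along the path the bonds change in one stage. Si6-S4 is drawn single on both sides, and the calculation has Si6-S4 with a bond order of 0.65 at the transition state.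

Now the electrons. On silicon the calculation has 0.29 e on Si6 at the reactant end of the path and 0.55 e on Si6 at the transition state. On sulfur we find 0.15 e on S4 at the reactant end of the path and -0.11 e on S4 at the transition state. For the moving atom we have 0.09 e on H4 at the reactant end of the path and 0.04 e on H4 at the transition state.

That leaves the energy. Energies are given in free energy (low modes after Grimme, 1 atm) at ωB97X-D/def2-TZVP//B3LYP-D3(BJ)/def2-SVP in the gas phase and a barrier is counted from the reactant at its lowest located minimum, unless something else is named. The climb to the saddle point comes out as a barrier that comes to 10.3 kcal/mol above the reactant at its lowest located minimum, in free energy (low modes after Grimme, 1 atm) at ωB97X-D/def2-TZVP//B3LYP-D3(BJ)/def2-SVP in the gas phase. Where does the step end? On the right of the board stands `C[SiH](C)SCCc1cc(F)cc(F)c1`, reached with a -56.3 kcal/mol reaction energy between the reactant and the product, each at its lowest located minimum, in free energy (low modes after Grimme, 1 atm) at ωB97X-D/def2-TZVP//B3LYP-D3(BJ)/def2-SVP in the gas phase.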